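At the saddle point of `C=[C:8]([N:3]=[C:7](C)C)[OH:1]>>C=[C:8]=[N:3][C:7](C)(C)[OH:1]`, the reacting atoms C7, N3, C8 and O1 form a ring of four atoms, and all four bonds that change lie in this ring.

This step is classed by the bonds that change in it: a carbon-oxygen bond forms, a carbon-oxygen bond breaks, a carbon-nitrogen single bond becomes a double bond and a carbon-nitrogen double bond becomes a single bond; the other members are steps that start from one molecule, taken from a public data set and computed anew, that share this pattern. The class takes in which changing bonds share an atom and leaves out all else in a structure; in size the members go up to 9 non-hydrogen atoms.

What is the starting molecule? It is an open chain with no ring as drawn: an enol whose hydroxyl-bearing carbon is joined to the nitrogen of an imine. C8 has three neighbours: a methylene end held by a double bond, the hydroxyl oxygen O1 held by a single bond, and N3 held by a single bond. N3 is joined to C7 by a double bond, and C7 carries two methyl groups. No atom carries a formal charge.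

Which bonds change between the labelled atoms? O1 exchanges one carbon partner for another: C8-O1 breaks and C7-O1 forms. In the same step, C7-N3 drops to a single bond and C8-N3 rises to a double bond. One bond forms, one breaks, and two change their order.

What is new in the product? `C=[C:8]=[N:3][C:7](C)(C)[OH:1]` is an isomer of the starting molecule and a ketenimine: C8 now stands between two double bonds, one to the methylene end and one to N3, and bears no oxygen. C7 now bears the hydroxyl group, its two methyl groups and a single bond to N3.

One level throughout, B3LYP-D3(BJ)/def2-SVP, geometries and harmonic frequencies included; 298.15 K, an ideal gas at 1 atm; in this class one molecule passes through the saddle point; each barrier is taken from the minimum at the reactant end of the path. Three terms lead from the electronic barrier to the free energy of activation: zero-point energy, thermal enthalpy, and minus the temperature times the entropy, each as a change. This step has an electronic barrier of 59.3 kcal/mol; in free energy it stands at 58.9 kcal/mol: a correction of -0.4 kcal/mol. Four in five of 66 counted steps of the class show a correction from -2.9 kcal/mol to -0.5 kcal/mol, median -1.5 kcal/mol; this step's correction lies over that range. On a further step of the class take 1.5 kcal/mol off the electronic barrier and keep a margin of 1.4 kcal/mol: that held in at least four of five counted steps. The rule's answer for this step is 57.8 kcal/mol, the calculated barrier 58.9 kcal/mol; they part by 1.1 kcal/mol: inside the margin; the margin is the greater distance from the median to an end of the range, so a step past the end nearer the median may still fall inside it.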